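Which bonds change in `CC(=O)/[CH:6]=[N+:4](/C)[CH2-:1].N#C/[CH:3]=[CH:7]/C#N>>CC(=O)[C@@H:6]1[N:4](C)[CH2:1][C@H:7](C#N)[C@H:3]1C#N`, and how high is the barrier of this step?

Two bonds have to be made, C6-C3 and C1-C7, and the double bonds C3-C7 and N4-C6 drop to single bonds. No bond has to break outright. Let us see where those atoms sit, one molecule at a time.

Take the nitrogen compound, `[CH2-:1]/[N+:4](C)=[CH:6]\C(C)=O`. C1 is a methylene end and carries a formal negative charge. It is attached to N4, which carries a formal positive charge and a methyl group. N4 is also joined by a double bond to C6, a carbon with one hydrogen and an acetyl group. Read along that chain and you have three atoms, C1, N4 and C6, with a carbon at each end.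

Now take the other molecule, `N#C/[CH:3]=[CH:7]/C#N`. Its two carbons, C3 and C7, share a double bond, and each bears one hydrogen and one cyano group, drawn on opposite sides of that double bond. So there are two carbon ends on one side and two alkene carbons on the other, and the labels pair them up: C6 meets C3, and C1 meets C7. Both new bonds belong to the same step, at whose saddle point the acetyl carbonyl group is s-cis to the N4-C6 double bond.

The result is `CC(=O)[C@H:6]1[C@H:3](C#N)[C@@H:7](C#N)[CH2:1][N:4]1C`. Walk around its ring: C6, N4, C1, C7, C3, and back to C6, five atoms with one nitrogen. Every ring bond is drawn single, and the formal charges of the nitrogen compound are gone. The acetyl group stays on C6, a cyano group stays on each of C3 and C7, the methyl group stays on N4, and C1 is now a ring methylene. Three ring carbons, C6, C3 and C7, are drawn as stereocentres.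

Each number in a solvent rests on single points at the gas-phase geometries, in electronic energy at B3LYP-D3(BJ)/def2-SVP, and is set against the gas phase; the barrier is counted from the complex of the two partners; up to 0.5 kcal/mol counts as about the same. The calculation finds a barrier of 3.2 kcal/mol in the gas phase. For acetonitrile, the conductor-like model lowers the barrier by 1.2 kcal/mol; SMD lowers it by 1.8 kcal/mol. For toluene, the conductor-like model lowers the barrier by 0.7 kcal/mol; SMD lowers it by 0.8 kcal/mol. Between the two solvents in the conductor-like model the barrier differs by 0.5 kcal/mol, which counts as about the same. The charges are IAO charges.

As drawn, the labelled atoms are C1, the methylene end, N4, the nitrogen, C6, the carbon with the acetyl group, and C3 and C7, the alkene carbons with their cyano groups; at them C6-C3 and C1-C7 form, and C3-C7 and N4-C6 drop to single bonds. At the transition state the labelled atoms bear about as much charge, signs aside, as at the reactant end of the path. Take 100 steps computed alike whose labelled atoms bear about as much charge, signs aside, at the transition state: acetonitrile in the conductor-like model lowers the barrier in 51 of them, leaves it about the same in 33 and raises it in 16; this step is among the 51 with the lower barrier; in SMD acetonitrile lowers this step's barrier.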